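`[H]/N=[CH:8]/[NH:7][C:6](=O)[OH:5]`

Straight off the drawing, an imine unit and a carbamic acid unit flank N7: `[H]/N=[CH:8]/[NH:7][C:6](=O)[OH:5]>>[H]/N=[CH:8]/[OH:5].O=[C:6]=[NH:7]`. What is called its class here: steps of two public data sets, computed anew, whose bonds form, break and change in order between the same elements and in the same pattern as this one's.

C8 carries one hydrogen and the imine nitrogen, which has its own hydrogen, and its remaining link goes to N7. N7 bears one hydrogen and bridges C8 and C6. C6 is the carbonyl carbon of the acid unit: besides N7 it holds the carbonyl oxygen and the hydroxyl oxygen O5, and O5 has its hydrogen. The reactant is one neutral open chain, and it splits into two neutral molecules. Two bonds break: N7-C8 and C6-O5. One bond forms: C8-O5. The hydroxyl oxygen O5 changes carbons, from C6 to C8, and the chain comes apart at N7. N7-C6 rises to a double bond. At the saddle point the reacting atoms C8, N7, C6 and O5 form a ring of four atoms. Note to self: no hydrogen changes its atom in this step. The imine unit on C8 and the carbonyl oxygen on C6 keep their bonds as drawn too. The new molecules are formimidic acid `[H]/N=[CH:8]/[OH:5]`, where C8 now bears the hydroxyl oxygen O5 in place of N7, and isocyanic acid `[NH:7]=[C:6]=O`, where C6 bears a double bond to N7 beside its double bond to oxygen.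

Electronic energies in the gas phase, barriers from the minimum at the reactant end of the path; both levels on geometries from B3LYP-D3(BJ)/def2-SVP. From M06-2X/def2-TZVP to ωB97M-V/def2-TZVP this step's barrier goes from 77.2 kcal/mol to 75.2 kcal/mol: by -2.0 kcal/mol. The class's own record, 143 steps computed alike: a median move of -3.2 kcal/mol, eight of ten from -3.8 kcal/mol to -2.0 kcal/mol: this step lies at the upper edge of that span. A next step of this class computed alike: its barrier at M06-2X/def2-TZVP plus the class's median, give or take 1.2 kcal/mol, is what to expect at ωB97M-V/def2-TZVP: it held in eight of ten or more of these steps. For this step the sum is 74.0 kcal/mol and the barrier at ωB97M-V/def2-TZVP 75.2 kcal/mol: 1.2 kcal/mol apart, within the allowance; with nothing added the two barriers lie 2.0 kcal/mol apart; this step is one of the 143 steps counted.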